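Start at the reactant end of the path, before any bond has started to change. Two separate molecules stand on the left of the arrow, and one stands on the right: `CO[c:1]1[cH:4][cH:5]c(=O)o[cH:7]1.C[C:3]#[C:2]C=O>>CO[C:1]1=[CH:4][C@@H:5]2C(=O)O[C@H:7]1[C:3](C)=[C:2]2C=O`. As drawn, from left to right, this step is a Diels-Alder reaction of a 2-pyrone with an alkyne.

I read the left side atom by atom, the way I would check a drawing before planning a reaction. The pyrone `CO[c:1]1[cH:4][cH:5]c(=O)o[cH:7]1` is a six-membered ring of five carbons and one oxygen, with a carbonyl group on the carbon next to that ring oxygen. Going round the ring from the carbonyl carbon, away from the ring oxygen, one meets C5, C4, C1 and C7, and C7 is bonded to the ring oxygen. C5 and C4 each carry a hydrogen, and so does C7. C1 carries the methoxy group and stands next to C7. The two ring carbons that take up new bonds are C5, bonded to the carbonyl carbon of the ring ester, and C7, bonded to the ring oxygen.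

The alkyne `C[C:3]#[C:2]C=O` is a short chain, and C2 and C3 are the two carbons of its triple bond. C3 bears a methyl group. C2 bears an aldehyde group. Neither C2 nor C3 carries a hydrogen.

Now the changes, read from left to right. Two bonds form: C5-C2 and C7-C3. The C2-C3 triple bond becomes a double bond. Inside the pyrone ring, C5-C4 drops to a single bond, C1-C7 drops to a single bond, and C4-C1 rises to a double bond.

The product `CO[C:1]1=[CH:4][C@@H:5]2C(=O)O[C@H:7]1[C:3](C)=[C:2]2C=O` is a bridged bicycle. C5 and C7 are the two bridgehead carbons, each still holding its hydrogen, and three bridges of two atoms run between them. One bridge is C4 and C1, joined by a double bond, with the methoxy group still on C1. Another is the ring ester, its carbonyl carbon and oxygen. The third is C2 and C3, joined by a double bond, with the aldehyde group on C2 and the methyl group on C3.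

A bond's progress is the share made of its change in Wiberg bond order from end to end of the path; the energies, electronic, in the gas phase, at B3LYP-D3(BJ)/def2-SVP, count from the complex of the two partners. This step's barrier is 19.7 kcal/mol and its reaction energy -40.4 kcal/mol. The saddle point has C5-C2 at 2.60 Å (bond order 0.18) and C7-C3 at 2.01 Å (bond order 0.44). The 157 steps of its class, computed alike, have a median of 33% for how far the two forming bonds have come at the saddle point, and eight of ten lie between 31% and 35%; here it is 32% on the mean: this step lies at the lower edge of that span, within a point of its end. Cut in two at their median reaction energy, -31.9 kcal/mol, these steps part so: the more downhill half has its saddle points at a median of 32%, the other half at 34%: in this class the bonds have come less far at the saddle points of the more downhill steps; this step is of the more downhill half. Three classes, computed alike and ordered by their median reaction energies, each with that median and, behind it, the median of how far the bonds have come at its saddle points: 58 steps of the kind a 1,3-dipolar cycloaddition of an azomethine imine to an alkyne: -58.4 kcal/mol, 24%; this step's own class, 157 steps: -31.9 kcal/mol, 33%; 65 steps of the kind a sulfoxide syn elimination: +1.2 kcal/mol, 50%. In this step's class the bonds have come within 2 points of the class's median in eight of ten or more of the steps: so much to allow for on a next step of the class; less far the more downhill that next step is. At the more reliable ωB97M-V/def2-TZVP the median reaction energy for the sulfoxide syn elimination would be about +10 kcal/mol in place of +1.2 kcal/mol.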